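Which bonds does the step `C[N:1]=[N+:3]=[N-:5].Clc1ccccc1C[C:6]#[CH:2]>>C[n:1]1[n:3][n:5][c:6](Cc2ccccc2Cl)[cH:2]1` make, and between which labelled atoms? A methyl group sits on N1 of the azide, and a methylene carrying an ortho-chlorophenyl ring sits on C6 of the alkyne. As drawn, from left to right, this step is a 1,3-dipolar cycloaddition of an azide to an alkyne.

The left side holds two molecules. One is methyl azide, a chain of three nitrogens, N1, N3 and N5, drawn with double bonds N1-N3 and N3-N5, a positive formal charge on N3 and a negative one on N5. The other is a terminal alkyne whose triple bond joins C6 to C2, and C2 bears one hydrogen. The right side holds a single neutral molecule, a triazole whose five-membered ring runs N1, N3, N5, C6, C2. Two bonds are new on this side: N1-C2 forms between the methyl-bearing end of the azide and the alkyne carbon with the hydrogen, and N5-C6 forms between the terminal nitrogen of the azide and the alkyne carbon with the methylene. No bond breaks as drawn. The formal charges of N3 and N5 are absent from the product. The former triple bond C2-C6 is a ring bond of the product, and N1-N3 and N3-N5 are ring bonds as well.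

Both levels are run on one set of geometries, from B3LYP-D3(BJ)/def2-SVP; reaction energies are differences between the separate, relaxed molecules of the two sides; the comparison is of electronic energies in the gas phase. The reaction energy of this step is -72.3 kcal/mol at M06-2X/def2-TZVP, -76.0 kcal/mol at ωB97M-V/def2-TZVP, a shift of -3.7 kcal/mol. In this class, with 427 steps counted, the shift has a median of -3.5 kcal/mol, eight of ten from -4.5 kcal/mol to -3.1 kcal/mol; this step is among those counted and lies inside that span. For a further step in this class, take 3.5 kcal/mol off its reaction energy at M06-2X/def2-TZVP to estimate the one at ωB97M-V/def2-TZVP; the margin is 1.0 kcal/mol, as far as that span reaches from the median; what the margin covers is the shift's spread among the counted steps, not the error of either level. For this step the rule yields -72.3 kcal/mol less 3.5 kcal/mol, that is -75.8 kcal/mol; the value computed at ωB97M-V/def2-TZVP is -76.0 kcal/mol, a gap of 0.2 kcal/mol, inside the margin.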